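Reading `Cl[C:7]#[N+:5][O-:9].C/[CH:4]=[N:3]/c1ccc(F)cc1>>C[C@H:4]1[O:9][N:5]=[C:7](Cl)[N:3]1c1ccc(F)cc1`, the bonds to make are C7-N3 and O9-C4. Nothing on the drawing has to break outright: C7-N5 goes from a triple to a double bond, and N3-C4 drops to a single bond. As drawn, from left to right, this step is a 1,3-dipolar cycloaddition of a nitrile oxide to an imine. Partner A is `[O-:9][N+:5]#[C:7]Cl`, which bears N5, C7 and O9, and partner B is `C/[CH:4]=[N:3]/c1ccc(F)cc1`, which bears N3 and C4.

Now look at what sits on the reacting atoms, the way you would before setting anything up. C7 carries the chlorine, C4 carries a methyl group and a hydrogen, and N3 carries the fluorophenyl ring. The product ring has five atoms: C4, O9, N5, C7 and N3. That leaves some plain questions. How far have the new bonds come at the top of the climb? Which partner hands electrons to the other? What does it cost to bend each partner into shape? And how high is the climb itself?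

Start with the geometry. The optimised transition state has C7-N3 at 2.05 Å and O9-C4 at 2.51 Å at the transition state. At the other end of the path stand a C7-N3 distance of 1.39 Å at the product end of the path and an O9-C4 distance of 1.43 Å.

Bond orders tell the same part of the story in another unit, and bond orders are Wiberg bond orders in the IAO basis and charges are IAO charges, at B3LYP-D3(BJ)/def2-SVP. The bond order of O9-C4 at the transition state, 0.14, is smaller than that of C7-N3, 0.30. C7-N3 stands at 27% of its change in bond order at the transition state, and O9-C4 stands at 15% of its change in bond order. Of the bonds already present in the partners, the transition state has a C7-N5 bond order of 2.06, an N3-C4 bond order of 1.69 and an O9-N5 bond order of 1.35. The two forming bonds have made 21% of their change in bond order on average. The transition state is early.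

Which way do the electrons go? Partner B has given up 0.12 e of charge at the transition state, and partner A has taken up 0.12 e of charge at the transition state. At N3 the path runs from a charge of -0.28 e on N3 at the reactant end of the path to a charge of -0.23 e on N3 at the transition state.

Energies come next, and here the level is ωB97X-D/def2-TZVP//B3LYP-D3(BJ)/def2-SVP in the gas phase, energies are told in enthalpy and a barrier is measured from the separated molecules, save where something else is named. Between the frontier orbitals the calculation has a gap of 5.9 eV from the HOMO of partner B to the LUMO of partner A at B3LYP-D3(BJ)/def2-SVP. The opposite pairing has a gap of 6.1 eV from the HOMO of partner A to the LUMO of partner B at B3LYP-D3(BJ)/def2-SVP.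

Now the cost of getting the two molecules into shape. The electronic distortion energy of partner B at B3LYP-D3(BJ)/def2-SVP in the gas phase, 1.1 kcal/mol, is smaller than that of partner A, 15.9 kcal/mol. Once bent, the pair meets with an electronic interaction energy of -15.8 kcal/mol between the two distorted partners at the transition state at B3LYP-D3(BJ)/def2-SVP in the gas phase.

How high is the climb, then? It comes out as a barrier of 8.4 kcal/mol at ωB97X-D/def2-TZVP//B3LYP-D3(BJ)/def2-SVP in the gas phase, in enthalpy, above the separated molecules. Where does the step end? The computed answer is a reaction energy of -45.7 kcal/mol at ωB97X-D/def2-TZVP//B3LYP-D3(BJ)/def2-SVP in the gas phase, in enthalpy, between the separate, relaxed molecules of the two sides.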